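Notes on this step, for later use.

Start with what is drawn. On one side sits `[BH3-:8][NH3+:7]`: B8 and N7 are bonded to each other. B8 carries three hydrogens, H8 among them, and a formal minus charge. N7 also carries three hydrogens, H7 among them, and a formal plus charge. On the other side sits the aldehyde `[O:3]=[CH:1]Cc1ccc(C(F)(F)F)cc1`. C1 is the carbonyl carbon: it is double-bonded to O3 and carries one hydrogen and a methylene group. That methylene group leads to a benzene ring with a trifluoromethyl group in the para position.

As drawn, from left to right, this step is a transfer of two hydrogens from an amine borane to a carbonyl group.

The drawn products are `[BH2:8][NH2:7]` and `[OH:3][CH2:1]Cc1ccc(C(F)(F)F)cc1`. In the first, B8 and N7 each carry two hydrogens. In the second, C1 carries the former H8 and O3 carries the former H7, which makes a hydroxyl group out of the carbonyl oxygen. Reading the two sides against each other: H7-O3 forms, H8-C1 forms, H7-N7 breaks, B8-H8 breaks, and C1-O3 drops to a single bond. Two bonds form and two break, all four of them bonds to hydrogen.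

What is open? How high is the barrier? Where on the path does the transition state lie? Does the path have a single stage or several? How far has each of the four bonds to hydrogen come at the transition state, and do they change together or one after the other?

Conventions for these notes. Energies are given in electronic energy at B3LYP-D3(BJ)/def2-SVP in the gas phase, unless something else is named, and a barrier is counted from the complex of the two partners. Charges are IAO charges and bond orders are Wiberg bond orders in the IAO basis.

Begin near the reactant end of the path, and look at where H7 and H8 stand between their old and new partners: at 4% of the stretch of the path in which the bonds change the electronic energy at B3LYP-D3(BJ)/def2-SVP in the gas phase is 2.8 kcal/mol above the complex of the two partners, with H7-O3 at 1.76 Å (bond order 0.08), H8-C1 at 2.01 Å (0.07), H7-N7 at 1.04 Å (0.82), B8-H8 at 1.23 Å (0.89).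

Next, look for the top of the climb. The transition state comes at 44% of the stretch of the path in which the bonds change, and judged by how far the bond changes have come, the transition state is early. How high is that top? The calculation finds a barrier of 8.8 kcal/mol in electronic energy above the complex of the two partners at B3LYP-D3(BJ)/def2-SVP in the gas phase. Right beside it stands a barrier of 12.9 kcal/mol in electronic energy above the complex of the two partners at ωB97M-V/def2-TZVP//B3LYP-D3(BJ)/def2-SVP in the gas phase. And the shape of the whole profile? The path has a single stage.

Now the four bonds at the transition state, taken one hydrogen at a time. Around H7, H7-O3 and H7-N7 are about equally far along at the transition state. Around H8, at the transition state, B8-H8 and H8-C1 are about equally far along. Comparing across the two hydrogens, at the transition state, H7-O3 is less advanced than H8-C1, and at the transition state, B8-H8 is further along than H7-N7.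

Where along the path does each bond reach its halfway mark? For the two bonds around H8, B8-H8 is half changed at 45% of the stretch of the path in which the bonds change, and H8-C1 is half changed at 46% of that stretch. For the two bonds around H7, H7-N7 is half changed at 51% of that stretch, and H7-O3 is half changed at 51% of that stretch.

Then look again at the same four bonds, at the close of the stretch: at 100% of the stretch of the path in which the bonds change the electronic energy at B3LYP-D3(BJ)/def2-SVP in the gas phase is 13.2 kcal/mol below the complex of the two partners, with H7-O3 at 0.97 Å (bond order 0.79), H8-C1 at 1.11 Å (0.89), H7-N7 at 1.87 Å (0.08), B8-H8 at 1.99 Å (0.05).

The point at 100% of that stretch is not the path's end: its energy stands 5.6 kcal/mol above the minimum at the product end of the path. The step comes out with a reaction energy of -18.8 kcal/mol in electronic energy between the minima at the two ends of the path at B3LYP-D3(BJ)/def2-SVP in the gas phase.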